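Which way round does this nitrone add to this alkyne, and how high is the barrier each way?

Let us start with what the drawings show. Take the nitrone, `CC/[CH:5]=[N+:4](/C)[O-:2]`. Its carbon C5 carries an ethyl group and a hydrogen, and it is double-bonded to N4. N4 carries a methyl group and the oxygen O2, with a positive formal charge on N4 and a negative one on O2. Now take the alkyne, `C[C:3]#[C:6]CC#N`. The triple bond joins C3 and C6. C3 carries a methyl group, and C6 carries a cyanomethyl group.

The reacting ends of the nitrone are C5 and O2, and each needs a partner among the two alkyne carbons. That gives two possible pairings, and two bonds form on each path. Path 2 is `CC/[CH:5]=[N+:4](/C)[O-:2].C[C:3]#[C:6]CC#N>>CC[C@H:5]1[N:4](C)[O:2][C:3](C)=[C:6]1CC#N`. Here C5-C6 forms and O2-C3 forms, which places the cyanomethyl group on the ring carbon bonded to C5. Path 1 is `CC/[CH:5]=[N+:4](/C)[O-:2].C[C:3]#[C:6]CC#N>>CC[C@@H:5]1[N:4](C)[O:2][C:6](CC#N)=[C:3]1C`. Here C5-C3 forms and O2-C6 forms, which places the methyl group on the ring carbon bonded to C5, and the cyanomethyl group on the ring carbon bonded to O2. Each product holds a ring of five atoms, and in each C5-N4 drops to a single bond. The two former alkyne carbons stay joined by a double bond.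

What would one expect from these drawings alone? The forecaster reasoned that a weak inductive pull of the cyano group would leave C6 slightly poorer in electrons. It reasoned that O2, as the nucleophilic end of the nitrone, should seek out that carbon. The forecaster thought that the ethyl group on C5 would make the cyanomethyl group of path 2 an awkward neighbour. Path 1 would put the small methyl group next to C5 and send the cyanomethyl group toward O2. The forecaster expected that path 1 would have the lower barrier.

For the energies, read every energy as electronic energy at ωB97M-V/def2-TZVP on geometries from B3LYP-D3(BJ)/def2-SVP in the gas phase unless the sentence names something else, and every barrier as measured from the separated molecules. Now to the two barriers: the blind forecast that path 1 would have the lower barrier does not hold: the barrier in electronic energy above the separated molecules at ωB97M-V/def2-TZVP//B3LYP-D3(BJ)/def2-SVP in the gas phase on path 1, 13.3 kcal/mol, and that on path 2, 12.6 kcal/mol, are about the same.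

Next, let us look inside each transition state. On both paths the reacting atoms form a ring of five atoms. For how far a bond has changed, by bond order is meant the Wiberg bond order in the IAO basis, at B3LYP-D3(BJ)/def2-SVP.

Take path 2. Its saddle point shows 2.20 Å for C5-C6 and 2.13 Å for O2-C3 at the transition state of path 2. There, C5-C6 stands at 34% of its change in bond order, and O2-C3 stands at 29% of its change in bond order.

Path 1 pairs the atoms the other way, and its saddle point shows 2.21 Å for C5-C3 and 2.12 Å for O2-C6 at the transition state of path 1. There, C5-C3 stands at 33% of its change in bond order, and O2-C6 stands at 29% of its change in bond order.

Where do these structures stand on the road from the reactants to the product? The transition state is early in both paths.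

How far apart do the two barriers stand? The barrier in electronic energy above the separated molecules at ωB97M-V/def2-TZVP//B3LYP-D3(BJ)/def2-SVP in the gas phase of path 2 and that of path 1 lie 0.7 kcal/mol apart, which counts as about the same. On the choice between the two, path 2 and path 1 lie too close to name a winner.

Past the saddle points, the two products differ in where the methyl and cyanomethyl groups sit on the ring. Comparing the two sides of each reaction, the reaction energy in electronic energy between the separate, relaxed molecules of the two sides at ωB97M-V/def2-TZVP//B3LYP-D3(BJ)/def2-SVP in the gas phase on path 1, -50.1 kcal/mol, is higher than that on path 2, -52.5 kcal/mol.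

Last, here are the barriers once more, from the method that built the geometries: the barrier in electronic energy above the separated molecules at B3LYP-D3(BJ)/def2-SVP in the gas phase on path 1, 8.7 kcal/mol, and that on path 2, 7.9 kcal/mol, are about the same.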